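Take `[H]/N=C/[N:8]([CH:6]=[O:2])[CH3:7]>>[H]/N=C/[N:8]=[CH:6]/[O:2][CH3:7]`: where does the methyl group go, how high is the barrier, and what does the transition state look like?

Let us begin with the forecaster's first thought. The forecaster reasoned that the methyl carbon C7 would have to leave N8 and attach to O2 while staying bound to both. It pictured C7, N8, C6 and O2 as the corners of a ring of four atoms at the transition state. The forecaster argued that so small a ring would allow no true backside approach. It expected poor orbital overlap in that arrangement. The forecaster reasoned that a methyl carbon would have no spherical orbital to bridge two centres, unlike a migrating hydrogen. It therefore expected a barrier well above those of ordinary polar steps.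

Next came the geometry. The forecaster expected the step to run uphill, and it reasoned that this would make both partial bonds long. It expected C7-N8 to be stretched a good deal at the transition state. The forecaster judged that C7-O2 would be only a little shorter, since oxygen would bind carbon at a somewhat shorter distance. It pictured the migrating carbon near the midpoint of its path, and it expected a central transition state.

Before any numbers, read the drawing once more. In the reactant, C7 is the methyl carbon on N8, and N8 also carries C6, which has a double bond to O2. In the product, C7 sits on O2, N8-C6 rises to a double bond and C6-O2 drops to a single bond. The other carbon on N8, with its double bond to a nitrogen bearing hydrogen, stays as drawn.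

Now to the calculation. The saddle point has a single imaginary frequency of 617i cm-1, and the path runs in one stage.

Take the bond that breaks first of all in our reading: the path opens with a C7-N8 distance of 1.46 Å at the reactant end of the path, and the saddle point has a C7-N8 distance of 2.19 Å at the transition state. The forecast of 2.05 Å for C7-N8 is 0.14 Å shorter than the calculated value and counts as a hit.

On the oxygen side, the product carries a C7-O2 distance of 1.43 Å at the product end of the path, and the saddle point carries a C7-O2 distance of 2.09 Å at the transition state. The forecast of 1.95 Å for C7-O2 is 0.14 Å shorter than the calculated value and counts as a hit.

How far have the bonds changed at that point? Here bond orders are Wiberg bond orders in the IAO basis and charges are IAO charges, at B3LYP-D3(BJ)/def2-SVP. The two bonds to the methyl carbon show a C7-O2 bond order of 0.40 at the transition state and a C7-N8 bond order of 0.40. The remaining two bonds of the ring show an N8-C6 bond order of 1.46 and a C6-O2 bond order of 1.47. C7-O2 stands at 42% of its change in bond order, and C7-N8 stands at 60% of its change in bond order. At the transition state, C7-O2 is less advanced than C7-N8. C7-O2 makes up 68% of the stretching of the two forming and breaking bonds in the imaginary mode, and C7-N8 makes up 32% of the stretching of the two forming and breaking bonds in the imaginary mode. On average the two forming and breaking bonds stand at 51% of their change in bond order at the transition state. The blind forecast that the transition state would be central holds: the saddle point is central.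

The charges come next, atom by atom. For the migrating carbon the path shows a charge of -0.29 e on C7 at the reactant end of the path and then a charge of -0.20 e on C7 at the transition state. For the nitrogen the pair is a charge of -0.14 e on N8 at the reactant end of the path and then a charge of -0.30 e on N8 at the transition state. For the oxygen it is a charge of -0.43 e on O2 at the reactant end of the path and then a charge of -0.42 e on O2 at the transition state.

That leaves the energies. Energies are given in electronic energy at ωB97M-V/def2-TZVP//B3LYP-D3(BJ)/def2-SVP in the gas phase, unless something else is named, and a barrier is counted from the minimum at the reactant end of the path. For the step as a whole, the calculation gives a reaction energy in electronic energy between the minima at the two ends of the path at ωB97M-V/def2-TZVP//B3LYP-D3(BJ)/def2-SVP in the gas phase that comes to 22.6 kcal/mol. For the climb to the saddle point, it gives a barrier in electronic energy above the minimum at the reactant end of the path at ωB97M-V/def2-TZVP//B3LYP-D3(BJ)/def2-SVP in the gas phase that comes to 77.1 kcal/mol. The blind forecast of 62.0 kcal/mol for the barrier in electronic energy above the minimum at the reactant end of the path at ωB97M-V/def2-TZVP//B3LYP-D3(BJ)/def2-SVP in the gas phase lies 15.1 kcal/mol under the calculated value.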